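I have two reactions, each going from one molecule to one molecule; what do I read off the drawings when I set them side by side?

Begin with the named atoms, and take the reactions one at a time. The first reaction is `Nc1co[cH:5][n:4]1>>Nc1c[o+][c-:5][nH:4]1`. Its reactant `Nc1co[cH:5][n:4]1` is a ring of five atoms: the carbon C5, the nitrogen N4, one oxygen and two other carbons. C5 sits between the ring oxygen and N4 and is bonded to each of them. It also carries the hydrogen H5. N4 is a ring nitrogen with two ring neighbours and, at the start, no hydrogen of its own. On its other side N4 is joined to the ring carbon that bears the amino group. The remaining ring carbon has one hydrogen and links the amino-bearing carbon to the oxygen.

Two bonds change here. C5-H5 breaks and N4-H5 forms: the hydrogen moves from the carbon to the nitrogen next to it. In the product `Nc1c[o+][c-:5][nH:4]1` the ring of five atoms is still there, made of the same atoms, and the amino group is untouched. N4 now bears the former H5. C5 keeps its two ring neighbours and nothing else, and it is drawn with a negative formal charge, while the ring oxygen is drawn with a positive one. New at the end are a nitrogen-hydrogen bond and a pair of formal charges. Gone is the carbon-hydrogen bond at C5.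

The second reaction is `N[N:6](C[C:10](O)=[O:2])[CH:7]=O>>N[N:6]1C[C@@:10]1(O)[O:2][CH:7]=O`. Its reactant `N[N:6](C[C:10](O)=[O:2])[CH:7]=O` is an open chain. N6 is the nitrogen in the middle of it, and it has three substituents: an amino group, a formyl group and a methylene group. C7 is the carbon of the formyl group. It carries one hydrogen and a doubly bonded oxygen of its own. The methylene group leads on to C10, the carbon of a carboxylic acid group. O2 is the doubly bonded oxygen of this acid group, and the hydroxyl oxygen beside it is a bystander.

Now the changes. N6-C7 breaks: the formyl group leaves the nitrogen. C7-O2 forms: the formyl group arrives on the acid's oxygen. N6-C10 forms, and a ring of three atoms closes, made of N6, the methylene carbon and C10. C10-O2 drops to a single bond. At the saddle point the reacting atoms N6, C7, O2 and C10 form a ring of four atoms. In the product `N[N:6]1C[C@@:10]1(O)[O:2][CH:7]=O` C10 has four single bonds: to N6, to the methylene carbon, to the hydroxyl group and to O2. O2 now bridges C10 and C7, and the formyl group on it is a formate ester group. C10 is drawn as a stereocentre, and the amino group still stands on N6.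

Where are the two alike? Each keeps all its atoms in one molecule, each has an amino group that takes no part, and in each a group moves from one atom to another. The differences are many. What moves is a hydrogen atom in one case and a whole formyl group in the other. The ring compound stays a ring of the same size, while the chain ends with a new ring. One product is drawn with formal charges, the other with none. One bond forms and one breaks in the hydrogen shift. In the formyl shift two bonds form and one breaks. Counting bonds to hydrogen off the drawn reactants gives four for the ring compound: two in the amino group, one on the unlabelled ring carbon, one at C5. The chain has six: two in the amino group, one at C7, two in the methylene group, one in the hydroxyl group.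

On the point of the hydrogen, one or more of the bonds that form or break in the first reaction end at a hydrogen atom, in the second reaction none does; both start from one molecule and end as one.

All barriers here stand at ωB97M-V/def2-TZVP on geometries from B3LYP-D3(BJ)/def2-SVP in the gas phase; each barrier is counted from the minimum at the reactant end of the path. Zero-point and thermal terms come from a frequency calculation at B3LYP-D3(BJ)/def2-SVP, at 298.15 K. The barrier of the first reaction, kind by kind, in kcal/mol: 74.2 (electronic energy), 70.2 (with zero-point energy), 70.2 (enthalpy), 70.1 (free energy, harmonic, 1 atm), 70.1 (free energy, low modes after Grimme, 1 M). From electronic energy to free energy, the second reaction's barrier in kcal/mol reads 72.5 (electronic energy), 70.9 (zero-point energy added), 70.2 (enthalpy), 72.8 (free energy, harmonic, 1 atm), 72.0 (free energy, low modes after Grimme, 1 M). From 1 atm to 1 M neither free-energy barrier moves: in each reaction one species becomes one saddle point. Apart from the standard state, the last step moves the first reaction's barrier by 0.0 and the second's by -0.8 kcal/mol: the low modes' treatment after Grimme.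

With the hydrogen shift set against the formyl shift, the first reaction's barrier is the higher by 1.7 kcal/mol in electronic energy and the lower by 1.9 kcal/mol in free energy (low modes after Grimme, 1 M): the two have changed places. For the move of H5 from C5 to N4 there is a family to stand it in: among the 624 reactions from one molecule, where a hydrogen goes from carbon to nitrogen, the zero-point step has a median of -3.9 and its first and last tenth at -4.9 and -3.1 kcal/mol: the first reaction's, -4.0 kcal/mol, lies between these two tenths. The formyl shift through its ring of four has a family too: -1.6 kcal/mol is the second reaction's zero-point step; the 2,894 reactions from one molecule with no hydrogen among the atoms whose bonds form or break, whose changing bonds close a ring of four, have a median of -1.9, with the first tenth at -3.3 and the last at -0.8 kcal/mol: it lies between the two tenths. Side by side, adding zero-point energy moves the first reaction's barrier by -4.0 and the second reaction's by -1.6 kcal/mol: the first reaction's step is the lower by 2.4 kcal/mol. C5-H5 is the breaking bond to hydrogen, and above 2,500 cm-1 the first reaction has four modes in the reactant and three at the saddle point, the second six and six; in both the first count equals the number of bonds to hydrogen atoms. In the calculation, the modes above 2,500 cm-1 move the first reaction's barrier by -4.7 and the second's by +0.2 kcal/mol: the first reaction's part is the lower by 4.9 kcal/mol; all other modes together move the first's by +0.7 and the second's by -1.8 kcal/mol. As in 79 of 100 pairs of this kind, the reaction with a hydrogen among the atoms whose bonds form or break has the lower zero-point step. In the first reaction the bond to hydrogen that is being broken has lost its stiff stretch at the saddle point: that motion has become the way over the barrier; half a quantum of a stretch near 3,000 cm-1, some 4 kcal/mol, is no longer there to be paid.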